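How do I read this step from its structures, and what can I carry from it to a further step of its class?

Start with the groups on the reacting atoms, as the drawing gives them: `[CH:6]#[N+:3][CH2-:1].Fc1cc(F)cc([C:8]#[N:9])c1>>Fc1cc(F)cc([C:8]2=[N:9][CH2:1][N:3]=[CH:6]2)c1`.

The step drawn here, read from left to right, is a 1,3-dipolar cycloaddition of a nitrile ylide to a nitrile.

On the left stand two molecules. One is a chain of three atoms. C6 carries one hydrogen and a triple bond to N3, N3 bears the formal positive charge, and C1 is a methylene end with the formal negative charge. The other is a benzene ring with two fluorines, each meta to a cyano group. C8 is the cyano carbon, bonded to the ring, and N9 is the cyano nitrogen, which carries nothing further. On the right stands one molecule with no formal charges: a five-membered ring of C8, N9, C1, N3 and C6, with the difluorophenyl group on C8. Two bonds are new. C6-C8 joins the carbon that carries the hydrogen to the carbon that carries the benzene ring, and C1-N9 joins the methylene end to the cyano nitrogen. No bond is gone outright. C8-N9 is triple on the left and double on the right, and C6 and N3 likewise have a double bond in place of their triple bond.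

Reaction energies are differences between the separate, relaxed molecules of the two sides; the energies are electronic, in the gas phase; both levels are run on one set of geometries, from B3LYP-D3(BJ)/def2-SVP. From M06-2X/def2-TZVP to ωB97M-V/def2-TZVP this step's reaction energy goes from -63.1 kcal/mol to -66.5 kcal/mol: a shift of -3.4 kcal/mol. Within the class, over 39 counted steps, the same change of level shifts the reaction energy by -3.8 kcal/mol in the median, by -4.1 kcal/mol to -3.3 kcal/mol in eight of ten; this step is among those counted and lies inside that span. With a further step of this class in hand, its reaction energy at M06-2X/def2-TZVP less 3.8 kcal/mol stands for the one at ωB97M-V/def2-TZVP, with a margin of 0.5 kcal/mol, as far as that span reaches from the median; the margin tells how well the one level can stand in for the other in this class, not how accurate either is. This step by the rule: -63.1 kcal/mol less 3.8 kcal/mol comes to -66.9 kcal/mol; the calculation at ωB97M-V/def2-TZVP has -66.5 kcal/mol; the difference, 0.4 kcal/mol, is inside the margin.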